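Question: where along its path does the saddle point of this step lie, and where does that place the step among the others of its class?

The answer starts at the reactant end of the path, before any bond has started to change. With its reacting atoms labelled, the step is drawn as `CC(C)(C)Oc1cccc[c:7]1-[c:9]1[n:6][o:8][c:4](=O)[o:3]1>>CC(C)(C)Oc1cccc[c:7]1[N:6]=[C:9]=[O:3].O=[C:4]=[O:8]`. The step drawn here, read from left to right, is a loss of carbon dioxide from a dioxazolone to an isocyanate (the Lossen type).

The reactant is one neutral molecule made of two rings, joined by the bond C7-C9. One ring is a benzene ring, and C7 is its carbon that carries the heterocycle. The other ring is the dioxazolone, a five-membered ring that runs from C9 through N6, O8, C4 and O3 back to C9. C9 carries the aryl group and is joined to N6 by the double bond of the drawing. C4 stands between O8 and O3 and carries a carbonyl oxygen outside the ring. N6 and O8 are directly bonded to each other. On the benzene ring, one neighbour of C7 is the carbon that bears the tert-butoxy group, through its ether oxygen; the other neighbour of C7 bears hydrogen. The tert-butoxy group is the one substituent on that ring, and it stands next to a reacting atom, on none itself.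

Setting the two sides of the drawing against each other gives the bond changes. On the right, C7 is bonded to N6, so C7-N6 forms and C7-C9 breaks: the aryl group passes from C9 to N6. N6-O8 breaks, which opens the heterocycle. C4-O3 breaks as well, so the heterocycle is cut at two places and its atoms part into two fragments. N6, C9 and O3 stay joined as the isocyanate group on C7, and C9-O3 rises to a double bond. O8 and C4 leave with the carbonyl oxygen as carbon dioxide, and O8-C4 rises to a double bond. The count for the step is one bond formed, three broken and two raised to double bonds. The tert-butoxy group stands unchanged on the right, now next to the carbon that bears the nitrogen.

Counted from the minimum at the reactant end of the path, the energies are electronic, at B3LYP-D3(BJ)/def2-SVP in the gas phase; how far a bond has come is measured by the share made of its change in Wiberg bond order from end to end of the path. This step's barrier is 37.5 kcal/mol and its reaction energy -52.0 kcal/mol. The saddle point has C7-N6 at 2.13 Å (bond order 0.19), C7-C9 at 1.52 Å (bond order 0.86), N6-O8 at 1.95 Å (bond order 0.34) and C4-O3 at 2.05 Å (bond order 0.24). At the saddle point the four forming and breaking bonds have come 44% of their way on the mean; its class, 206 steps computed alike, has a median of 45%, with eight of ten from 44% to 46%: this step lies at the lower edge of that span, within a point of its end. Cut in two at their median reaction energy, -46.1 kcal/mol, these steps stand so: the more downhill half has its saddle points at a median of 45%, the other half at 45%: within a point of each other: in this class the two halves do not part; this step is of the more downhill half. Three classes computed alike, in the order of their median reaction energies, each with that median and with the median of how far the bonds have come at its saddle points: this step's class, 206 steps: -46.1 kcal/mol, 45%; a Wolff rearrangement, 96 steps: -23.2 kcal/mol, 40%; an uncatalysed transfer of two hydrogens from an alcohol to an imine, 38 steps: +2.2 kcal/mol, 52%. Within one point of the median of this step's class: there lie eight of ten or more of its steps, and so much a next step of the class has to allow for. At the more reliable ωB97M-V/def2-TZVP the median reaction energy for the Wolff rearrangement would be about -33 kcal/mol in place of -23.2 kcal/mol.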